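`CC(C)(C)/[C:7]([CH:5]=[CH2:6])=[CH:2]/[C:3](C)=[C:4]=O`

C4-C6 is the one new bond to make in `CC(C)(C)/[C:7]([CH:5]=[CH2:6])=[CH:2]/[C:3](C)=[C:4]=O>>CC(C)(C)[C:7]1=[CH:5][CH2:6][C:4](=O)[C:3](C)=[CH:2]1`. The step drawn here, read from left to right, is a six-electron ring closure of a dienylketene to a cyclohexa-2,4-dienone. On the left stands an open carbon chain, with a ketene at one end and a vinyl group at the other. C4 is the ketene carbon: it bears the oxygen and is double-bonded to C3. C3 carries a methyl group and is joined to C2. C2 is double-bonded to C7, which carries a tert-butyl group and the vinyl group made up of C5 and C6, with C6 as its methylene end. C4, C3 and C7 bear no hydrogen; C2 and C5 bear one each, and C6 bears two. On the right stands a ring of six carbon atoms, a cyclic ketone. C4 and C6 are the two carbon ends of the chain, and they join as C4-C6 closes. C4 becomes the ketone carbon of the ring, and C6 a methylene carbon between C5 and C4. C4-C3 drops to a single bond, as do C2-C7 and C5-C6. C3-C2 rises to a double bond, and C7-C5 rises to a double bond. By reaction energy is meant the difference between the reactant and the product, each at its lowest located minimum; electronic energies in the gas phase are used throughout; one set of geometries, optimised at B3LYP-D3(BJ)/def2-SVP, serves both levels. This step's reaction energy reads -33.7 kcal/mol at M06-2X/def2-TZVP and -35.4 kcal/mol at ωB97M-V/def2-TZVP; that is a shift of -1.7 kcal/mol. In this class, with 127 steps counted, the median shift is -2.3 kcal/mol and eight of ten fall between -3.1 kcal/mol and -1.8 kcal/mol; among those counted, this step lies over that span. Given a further step of the class, its reaction energy at M06-2X/def2-TZVP less 2.3 kcal/mol stands for the one at ωB97M-V/def2-TZVP, with a margin of 0.8 kcal/mol, as far as that span reaches from the median; such a margin covers the move from one level to the other and says nothing of the error left at the second. For this step the rule yields -33.7 kcal/mol less 2.3 kcal/mol, that is -36.0 kcal/mol, against -35.4 kcal/mol at ωB97M-V/def2-TZVP; the difference, 0.6 kcal/mol, is inside the margin; a step beyond the span's end nearer the median can still lie inside the margin, which is the span's longer side.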